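In `Cl[C:2]#[N+:7][O-:9].c1coc([C:8]#[N:5])n1>>Cl[c:2]1[n:7][o:9][c:8](-c2ncco2)[n:5]1`, the bonds to make are C2-N5 and O9-C8, and no bond has to break outright. As drawn, from left to right, this step is a 1,3-dipolar cycloaddition of a nitrile oxide to a nitrile.

Start with the molecule on the left, `[O-:9][N+:7]#[C:2]Cl`. What do you see in it? C2 carries a chlorine atom and is joined to N7 by a triple bond. N7 has a formal positive charge and is bonded to O9, which has a formal negative charge. So you have a chain of three heavy atoms, C2, N7 and O9, with the chlorine on its carbon end.

Now the partner, `[N:5]#[C:8]c1ncco1`. It is an oxazole: a five-membered ring of three carbons, one oxygen and one nitrogen. Where is the cyano group? It stands on the ring carbon that lies between the ring oxygen and the ring nitrogen. C8 is the cyano carbon, and N5 is the cyano nitrogen, joined to C8 by a triple bond.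

Which atom goes to which? Read it from the labels: the carbon end of the nitrile oxide, C2, takes N5, and its oxygen end, O9, takes C8. At the saddle point the reacting atoms form a ring of five atoms.

And the two triple bonds? C2-N7 and N5-C8 are each drawn triple on the left and stand as ring bonds on the right.

Look at the product, `Cl[c:2]1[n:7][o:9][c:8](-c2ncco2)[n:5]1`. Its new feature is a five-membered ring closed by C2-N5 and O9-C8. C2 bears its chlorine, C8 bears the oxazole ring, and N7, O9 and N5 each have two ring neighbours.

On geometries from B3LYP-D3(BJ)/def2-SVP throughout: electronic energies in the gas phase, with barriers from the separated molecules. 14.1 kcal/mol at M06-2X/def2-TZVP, 10.7 kcal/mol at ωB97M-V/def2-TZVP: this step's barrier moves by -3.4 kcal/mol between the two. The 56 steps of its class computed alike show -2.9 kcal/mol in the median for that change, eight of ten between -3.3 kcal/mol and -2.1 kcal/mol: this step lies under the lower end of that span. What to allow for on a next step of this class computed alike: 0.8 kcal/mol around the barrier at M06-2X/def2-TZVP with the class's median added, as in eight of ten or more of these steps. This step's own sum, 11.2 kcal/mol, misses its barrier at ωB97M-V/def2-TZVP by 0.5 kcal/mol: within the allowance; that allowance is the span's longer side: a step can lie beyond the nearer end of the span and within the allowance; without the median added the miss is 3.4 kcal/mol; this step is itself among the 56 steps counted.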